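In `[cH:7]1[cH:5][n:9][n:6][cH:8][n:10]1.CC(C)/[CH:1]=[CH:2]/C>>CC(C)[C@@H:1]1[C@H:8]2[N:6]=[N:9][C@H:5]([CH:7]=[N:10]2)[C@H:2]1C` two bonds have to be made, C5-C2 and C8-C1, and none is drawn as broken. The two alkene carbons join the six-membered ring at its carbons C5 and C8; C1 carries the isopropyl group and C2 the methyl group. C2-C1 drops to a single bond. N9-N6 rises to a double bond, and so does C7-N10. C5-N9, N6-C8, C7-C5 and C8-N10 each drop to a single bond. In the product C5 and C8 are linked by three bridges of two atoms each: N9 and N6, C7 and N10, C2 and C1.

The step drawn here, read from left to right, is a Diels-Alder reaction of an azine with an alkene.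

What does it cost to bring the two molecules to the saddle point of this step? The saddle point and the minima on both sides were optimised at B3LYP-D3(BJ)/def2-SVP. The level here is B3LYP-D3(BJ)/def2-SVP in the gas phase and the kind of energy electronic energy, save where another is named; a barrier is measured from the separated molecules. The calculation gives the step a barrier of 16.9 kcal/mol above the separated molecules, in electronic energy at B3LYP-D3(BJ)/def2-SVP in the gas phase.

Does that number stay put when the structures stay and only the energy is evaluated anew? Four further calculations on those structures come next. The opening single point yields a barrier of 16.5 kcal/mol above the separated molecules, in electronic energy at B3LYP-D3(BJ)/6-31G(d)//B3LYP-D3(BJ)/def2-SVP in the gas phase. Next comes a barrier of 16.2 kcal/mol above the separated molecules, in electronic energy at M06-2X/6-31G(d)//B3LYP-D3(BJ)/def2-SVP in the gas phase. The third single point brings a barrier of 16.8 kcal/mol above the separated molecules, in electronic energy at PBE0-D3(BJ)/def2-TZVP//B3LYP-D3(BJ)/def2-SVP in the gas phase. The last of the four returns a barrier of 19.3 kcal/mol above the separated molecules, in electronic energy at ωB97X-D/def2-SVP//B3LYP-D3(BJ)/def2-SVP in the gas phase.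

Now the product side, in the same sequence of levels. For the two ends of the step, the optimised structures come to a reaction energy of -15.1 kcal/mol between the separate, relaxed molecules of the two sides, in electronic energy at B3LYP-D3(BJ)/def2-SVP in the gas phase. The opening single point has a reaction energy of -16.0 kcal/mol between the separate, relaxed molecules of the two sides, in electronic energy at B3LYP-D3(BJ)/6-31G(d)//B3LYP-D3(BJ)/def2-SVP in the gas phase. Then stands a reaction energy of -21.9 kcal/mol between the separate, relaxed molecules of the two sides, in electronic energy at M06-2X/6-31G(d)//B3LYP-D3(BJ)/def2-SVP in the gas phase. The third single point brings a reaction energy of -20.1 kcal/mol between the separate, relaxed molecules of the two sides, in electronic energy at PBE0-D3(BJ)/def2-TZVP//B3LYP-D3(BJ)/def2-SVP in the gas phase. The last of the four returns a reaction energy of -21.4 kcal/mol between the separate, relaxed molecules of the two sides, in electronic energy at ωB97X-D/def2-SVP//B3LYP-D3(BJ)/def2-SVP in the gas phase.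

How far does each single point lie from the barrier of the level that found the structures? Back at the saddle point, the four are taken in the same sequence. Set against B3LYP-D3(BJ)/def2-SVP, B3LYP-D3(BJ)/6-31G(d)//B3LYP-D3(BJ)/def2-SVP moves the barrier, counted from the separated molecules, by 0.4 kcal/mol, which counts as about the same, both in electronic energy in the gas phase. For the second single point, set against B3LYP-D3(BJ)/def2-SVP, M06-2X/6-31G(d)//B3LYP-D3(BJ)/def2-SVP moves the barrier, counted from the separated molecules, by 0.7 kcal/mol, which counts as about the same, both in electronic energy in the gas phase. For the third, set against B3LYP-D3(BJ)/def2-SVP, PBE0-D3(BJ)/def2-TZVP//B3LYP-D3(BJ)/def2-SVP moves the barrier, counted from the separated molecules, by 0.1 kcal/mol, which counts as about the same, both in electronic energy in the gas phase. And for the fourth, set against B3LYP-D3(BJ)/def2-SVP, ωB97X-D/def2-SVP//B3LYP-D3(BJ)/def2-SVP raises the barrier, counted from the separated molecules, by 2.4 kcal/mol, both in electronic energy in the gas phase.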